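Start from the drawing, `F/[CH:4]=[CH:8]/[CH:7]=[CH2:6].c1cncc(C[CH:3]=[O:1])c1>>F[C@@H:4]1[CH:8]=[CH:7][CH2:6][C@@H:3](Cc2cccnc2)[O:1]1`. Fluorine sits on C4, at one end of a chain of four carbons, and the other end, C6, is a bare methylene. C4 and C8 share one double bond, and C7 and C6 share the other, with C8 and C7 each carrying one hydrogen. On the other partner, C3 is the aldehyde carbon, double-bonded to O1, and a methylene links it to the pyridine ring.

The step drawn here, read from left to right, is a hetero-Diels-Alder reaction of a diene with a heterodienophile.

Reading the product against the starting materials tells me what has to change. Two bonds form, C6-C3 and C4-O1, and they close a six-membered ring that holds O1. C3-O1 drops to a single bond, C8-C4 drops to a single bond, C6-C7 drops to a single bond, and C7-C8 rises to a double bond. The saddle point of this step is exo, and the reacting atoms form a ring of six atoms there.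

The forecaster reasoned that the step should not come easily because the carbonyl pi bond would be strong and the orbital match with the diene would be weak. It thought fluorine should ease this somewhat by polarizing the diene. The forecaster argued that the step should run downhill since one carbon-carbon pi bond and the carbonyl pi bond would be traded for two sigma bonds. It reasoned that fluorine and oxygen sharing C4 should add some stabilization. Ring closure and lost conjugation should give some of that back.

For the figures, what follows is electronic energy at ωB97M-V/def2-TZVP on geometries from B3LYP-D3(BJ)/def2-SVP in the gas phase, with each barrier counted from the separated molecules, wherever nothing else is named. Here the calculation arrives at a barrier of 20.5 kcal/mol at ωB97M-V/def2-TZVP//B3LYP-D3(BJ)/def2-SVP in the gas phase, in electronic energy, above the separated molecules. The blind forecast of 27.0 kcal/mol for the barrier in electronic energy above the separated molecules at ωB97M-V/def2-TZVP//B3LYP-D3(BJ)/def2-SVP in the gas phase lies 6.5 kcal/mol over the calculated value.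

Now the same structures go through other methods. One set of structures, the saddle point and the minima on both sides as optimised at B3LYP-D3(BJ)/def2-SVP, gives a barrier in electronic energy above the separated molecules in the gas phase of 14.9 kcal/mol at B3LYP-D3(BJ)/def2-SVP, 19.1 kcal/mol at B3LYP-D3(BJ)/def2-TZVP, 16.5 kcal/mol at M06-2X/6-31G(d), 18.1 kcal/mol at ωB97X-D/def2-SVP and 20.5 kcal/mol at ωB97M-V/def2-TZVP. Each of these can be set against the method that made the geometries. For the larger basis on the same functional, from B3LYP-D3(BJ)/def2-SVP to B3LYP-D3(BJ)/def2-TZVP//B3LYP-D3(BJ)/def2-SVP the barrier, counted from the separated molecules, rises by 4.2 kcal/mol; both barriers are in electronic energy in the gas phase. Next, from B3LYP-D3(BJ)/def2-SVP to M06-2X/6-31G(d)//B3LYP-D3(BJ)/def2-SVP the barrier, counted from the separated molecules, rises by 1.6 kcal/mol; both barriers are in electronic energy in the gas phase. Last, from B3LYP-D3(BJ)/def2-SVP to ωB97X-D/def2-SVP//B3LYP-D3(BJ)/def2-SVP the barrier, counted from the separated molecules, rises by 3.2 kcal/mol; both barriers are in electronic energy in the gas phase.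

That leaves the question of where the step ends up, with the ring closed. The step shows a -38.1 kcal/mol reaction energy at ωB97M-V/def2-TZVP//B3LYP-D3(BJ)/def2-SVP in the gas phase, in electronic energy, between the separate, relaxed molecules of the two sides. The blind forecast of -18.0 kcal/mol for the reaction energy in electronic energy between the separate, relaxed molecules of the two sides at ωB97M-V/def2-TZVP//B3LYP-D3(BJ)/def2-SVP in the gas phase lies 20.1 kcal/mol over the calculated value. The path comes to a -33.9 kcal/mol reaction energy at ωB97M-V/def2-TZVP//B3LYP-D3(BJ)/def2-SVP in the gas phase, in electronic energy, between the minima at the two ends of the path. The geometry's own method gives a -30.7 kcal/mol reaction energy at B3LYP-D3(BJ)/def2-SVP in the gas phase, in electronic energy, between the minima at the two ends of the path.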